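The forecaster thought about activation on seeing `F[C:9]([CH:7]=[CH2:4])=[CH2:3].c1cc(C[CH:8]=[O:1])ccn1>>F[C:9]1=[CH:7][CH2:4][O:1][C@@H:8](Cc2ccncc2)[CH2:3]1`.

The step drawn here, read from left to right, is a hetero-Diels-Alder reaction of a diene with a heterodienophile.

Partner A is `[CH2:4]=[CH:7][C:9](=[CH2:3])F`, which bears C3, C4, C7 and C9, and partner B is `[O:1]=[CH:8]Cc1ccncc1`, which bears O1 and C8.

Reading the drawing: two bonds form. C3-C8 closes between a methylene end of the diene and the carbonyl carbon. C4-O1 closes between the other methylene end and the carbonyl oxygen. The product is a ring of six atoms with fluorine on the ring alkene carbon C9. C9-C7 rises to a double bond, C3-C9 and C7-C4 drop to single bonds, and C8-O1 drops to a single bond.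

The forecaster reasoned that neither partner was strongly activated. It reasoned that no catalyst polarized the carbonyl group. The electronic climb and the entropic cost of bringing two molecules together should both weigh on the barrier. The forecaster thought that fluorine on C9 would push a little electron density toward C3. It inferred that C3 would be the more nucleophilic end of the diene and that it would attack the electrophilic carbon C8. The forecaster judged C4 to be the less nucleophilic end. C3-C8 should be the advanced bond at the transition state, and C4-O1 should stay long. The forecaster concluded that the transition state would be central overall.

Now the calculation, geometry before energies. The saddle point carries a single imaginary frequency of 541i cm-1, and along the path the bonds change in one stage. The reacting atoms form a ring of six atoms there, on the exo path.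

The carbon-carbon contact stands at C3-C8 at 2.02 Å at the transition state.

The forecast of 2.05 Å for C3-C8 was 0.03 Å too long, which counts as a hit.

On the oxygen side, the optimised structure has C4-O1 at 2.07 Å, and the forecast of 2.45 Å for C4-O1 was 0.38 Å too long.

For scale, the closed ring has C3-C8 at 1.53 Å at the product end of the path and C4-O1 at 1.41 Å.

How far have the bonds come?

By bond order is meant the Wiberg bond order in the IAO basis, by charge the IAO charge, at B3LYP-D3(BJ)/def2-SVP.

The two new links show C3-C8 with a bond order of 0.49 at the transition state and C4-O1 with a bond order of 0.33. The old carbonyl link shows C8-O1 with a bond order of 1.44. Along the four-carbon chain, the same structure has C9-C7 with a bond order of 1.36, C3-C9 with a bond order of 1.37 and C7-C4 with a bond order of 1.51.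

C3-C8 has made 50% of its change in bond order, and C4-O1 has made 34% of its change in bond order.

The two forming bonds have made 42% of their change in bond order on average.

On the overall look of the saddle point, the blind forecast that the transition state would be central holds: this is a central transition state.

Next, what passes between the two molecules. Partner A has given up 0.22 e of charge at the transition state, and partner B has taken up 0.22 e of charge at the transition state.

For the frontier orbitals, partner A has the HOMO of partner A at -6.6 eV at B3LYP-D3(BJ)/def2-SVP and the LUMO of partner A at -1.3 eV at B3LYP-D3(BJ)/def2-SVP. Partner B has the HOMO of partner B at -6.9 eV at B3LYP-D3(BJ)/def2-SVP and the LUMO of partner B at -1.1 eV at B3LYP-D3(BJ)/def2-SVP.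

The gap from the HOMO of partner A to the LUMO of partner B at B3LYP-D3(BJ)/def2-SVP, 5.6 eV, and the gap from the HOMO of partner B to the LUMO of partner A at B3LYP-D3(BJ)/def2-SVP, 5.6 eV, are about the same.

Energies now.

The setting, unless another is named: free energy (low modes after Grimme, 1 M), ωB97M-V/def2-TZVP//B3LYP-D3(BJ)/def2-SVP, the gas phase, with a barrier measured from the separated molecules.

For the electronic side, the 26.5 kcal/mol of electronic energy to distort partner A, the 15.3 kcal/mol of electronic energy to distort partner B and the electronic interaction energy of -24.6 kcal/mol between them add up to the barrier of 17.2 kcal/mol in electronic energy above the separated molecules at B3LYP-D3(BJ)/def2-SVP in the gas phase.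

The electronic distortion energy of partner B at B3LYP-D3(BJ)/def2-SVP in the gas phase, 15.3 kcal/mol, is smaller than that of partner A, 26.5 kcal/mol.

Once the ring is closed, the calculation has a -10.7 kcal/mol reaction energy at ωB97M-V/def2-TZVP//B3LYP-D3(BJ)/def2-SVP in the gas phase, in free energy (low modes after Grimme, 1 M), between the separate, relaxed molecules of the two sides.

How high is the climb in free energy? The path has to pass a 37.4 kcal/mol barrier at ωB97M-V/def2-TZVP//B3LYP-D3(BJ)/def2-SVP in the gas phase, in free energy (low modes after Grimme, 1 M), above the separated molecules.

The blind forecast of 34.0 kcal/mol for the barrier in free energy (low modes after Grimme, 1 M) above the separated molecules at ωB97M-V/def2-TZVP//B3LYP-D3(BJ)/def2-SVP in the gas phase was 3.4 kcal/mol too low.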